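The step is drawn as `C1CC[CH:5]=[C:2]([CH:7]=[CH2:4])C1.c1ccc([CH:1]=[S:6])cc1>>c1ccc([C@@H:1]2[CH2:4][CH:7]=[C:2]3CCCC[C@@H:5]3[S:6]2)cc1`, and a phenyl group sits directly on one of its reacting atoms, C1. The step drawn here, read from left to right, is a hetero-Diels-Alder reaction of a diene with a thiocarbonyl compound. The diene `[CH2:4]=[CH:7][C:2]1=[CH:5]CCCC1` is a cyclohexene that carries a vinyl group on C2: one of its double bonds, C2-C5, lies in the ring, the other, C4-C7, lies in the vinyl group, and a single bond links C2 to C7. C4 is the unsubstituted methylene end of the diene; C5, at the other end, is a ring carbon with one hydrogen. The second molecule, `[S:6]=[CH:1]c1ccccc1`, is thiobenzaldehyde: C1 carries one hydrogen beside the phenyl group, and S6 carries no substituent. The product `[CH:7]1=[C:2]2CCCC[C@@H:5]2[S:6][C@H:1](c2ccccc2)[CH2:4]1` is a single bicyclic molecule, in which a new six-membered ring containing sulfur shares the C2-C5 bond with the carbocycle of the diene. Two bonds form: C4-C1 joins the methylene end to the phenyl-bearing carbon, and C5-S6 joins the ring carbon to sulfur. On the product side C4-C7 drops to a single bond, C2-C5 drops to a single bond, C1-S6 drops to a single bond, and C7-C2 rises to a double bond. That double bond lies inside the sulfur-containing ring, and C2 is one of its ends. C1 and C5 are stereocentres in the product, each drawn with a defined configuration. The class is one in which two molecules become one; both reaction energies are differences between the separate, relaxed molecules of the two sides, product side less reactant side; the geometries, the harmonic frequencies and the energies all come from one level, B3LYP-D3(BJ)/def2-SVP in the gas phase. The electronic reaction energy of this step, -36.4 kcal/mol, becomes -32.0 kcal/mol with zero-point energy: the correction amounts to +4.4 kcal/mol. The correction is a change in zero-point energy, the energy that every vibration keeps even at absolute zero: two molecules end as one, so free motion has turned into further vibrations, and the product side holds more zero-point energy. For the 30,156 computed steps of whatever class in which two molecules become one, the largest with 28 non-hydrogen atoms, the corrections have their median at +4.5 kcal/mol; +3.4 kcal/mol to +5.6 kcal/mol holds four in five; so the rule by the count of molecules reads, for a step of no known class: its electronic reaction energy plus 4.5 kcal/mol, with 1.1 kcal/mol as the margin. That count is mostly of cycloadditions, though, and a whole class of any kind can lie outside its margin. Counting this class alone, 160 steps give a median correction of +3.9 kcal/mol, four in five between +3.1 kcal/mol and +4.7 kcal/mol; the step told here stands inside that range. The class's rule gives a further step's reaction energy with zero-point energy as its electronic reaction energy plus 3.9 kcal/mol, and its margin is 0.8 kcal/mol, that range's farthest reach from its median, which covers at least four in five of the counted steps; what the margin covers is the correction's spread, not the error of a reaction energy. For this step the estimate by the count of molecules is -31.9 kcal/mol, the computed value -32.0 kcal/mol: 0.1 kcal/mol away, inside the count's margin of 1.1 kcal/mol. The class's rule yields -36.4 kcal/mol plus 3.9 kcal/mol, that is -32.5 kcal/mol, and leaves 0.5 kcal/mol to the computed -32.0 kcal/mol: inside the class's margin of 0.8 kcal/mol; of the two the rule by the count of molecules lands nearer.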